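`c1coc(/[CH:3]=[CH:6]/[CH:4]=[CH2:5])c1.[CH2:9]=[CH2:7]`

Question: for the addition of ethene to a furyl-substituted butadiene, how high is the barrier at each level of theory applied to the optimised structures?

At the saddle point the reacting atoms C3, C6, C4, C5, C9 and C7 form a ring of six atoms, and every bond that changes lies in it. The labelled reaction is `c1coc(/[CH:3]=[CH:6]/[CH:4]=[CH2:5])c1.[CH2:9]=[CH2:7]>>c1coc([C@@H:3]2[CH:6]=[CH:4][CH2:5][CH2:9][CH2:7]2)c1`. The diene `c1coc(/[CH:3]=[CH:6]/[CH:4]=[CH2:5])c1` carries the furan ring on C3 and ends in the methylene carbon C5. The second reactant `[CH2:9]=[CH2:7]` brings C9 and C7. Reading the drawn structures forward, two bonds form: C5-C9 is a new bond at the free end of the diene, and C3-C7 is a new bond at the carbon that bears the furyl group. Inside the diene, C5-C4 drops to a single bond and C6-C3 drops to a single bond, while C4-C6 rises to a double bond. In the ethene unit, C9-C7 drops to a single bond. The product `[CH:4]1=[CH:6][C@@H:3](c2ccco2)[CH2:7][CH2:9][CH2:5]1` is a cyclohexene in which C3 has become a stereocentre with the furan ring still attached.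

The geometries of the saddle point and of the minima on both sides were optimised at B3LYP-D3(BJ)/def2-SVP; every other level is a single point on those structures. What does the climb cost at the geometry's own level, and what energy does the step release there? How does each other level shift the barrier? One convention comes before any energy: unless something else is named, an energy here is an electronic energy at B3LYP-D3(BJ)/def2-SVP in the gas phase, and a barrier is counted from the separated molecules.

For the geometry's own level the calculation finds a barrier of 17.0 kcal/mol in electronic energy above the separated molecules at B3LYP-D3(BJ)/def2-SVP in the gas phase. The step ends with a -40.9 kcal/mol reaction energy in electronic energy between the separate, relaxed molecules of the two sides at B3LYP-D3(BJ)/def2-SVP in the gas phase.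

Now the basis set is exchanged. The single points yield a barrier of 20.2 kcal/mol in electronic energy above the separated molecules at B3LYP-D3(BJ)/def2-TZVP//B3LYP-D3(BJ)/def2-SVP in the gas phase. Against the geometry's own level, in electronic energy in the gas phase, the change from B3LYP-D3(BJ)/def2-SVP to B3LYP-D3(BJ)/def2-TZVP//B3LYP-D3(BJ)/def2-SVP raises the barrier, counted from the separated molecules, by 3.2 kcal/mol. The product side comes out with a -33.5 kcal/mol reaction energy in electronic energy between the separate, relaxed molecules of the two sides at B3LYP-D3(BJ)/def2-TZVP//B3LYP-D3(BJ)/def2-SVP in the gas phase.

Next comes the level with the original basis set and another functional. Here the computed result is a barrier of 15.0 kcal/mol in electronic energy above the separated molecules at PBE0-D3(BJ)/def2-SVP//B3LYP-D3(BJ)/def2-SVP in the gas phase. As for the shift, in electronic energy in the gas phase, the change from B3LYP-D3(BJ)/def2-SVP to PBE0-D3(BJ)/def2-SVP//B3LYP-D3(BJ)/def2-SVP lowers the barrier, counted from the separated molecules, by 2.0 kcal/mol. This level assigns the step a -51.4 kcal/mol reaction energy in electronic energy between the separate, relaxed molecules of the two sides at PBE0-D3(BJ)/def2-SVP//B3LYP-D3(BJ)/def2-SVP in the gas phase.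

The remaining level differs from the geometry's own in both respects. It gives a barrier of 20.2 kcal/mol in electronic energy above the separated molecules at M06-2X/6-311+G(d,p)//B3LYP-D3(BJ)/def2-SVP in the gas phase. The reaction closes there with a -43.5 kcal/mol reaction energy in electronic energy between the separate, relaxed molecules of the two sides at M06-2X/6-311+G(d,p)//B3LYP-D3(BJ)/def2-SVP in the gas phase. For the barrier, in electronic energy in the gas phase, the change from B3LYP-D3(BJ)/def2-SVP to M06-2X/6-311+G(d,p)//B3LYP-D3(BJ)/def2-SVP raises the barrier, counted from the separated molecules, by 3.2 kcal/mol.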